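What can be read off the drawing comes before any number. The reaction as drawn is `COC/[CH:1]=[CH:4]/[CH:9]=[CH2:8].N#C[C:2](C#N)=[CH2:7]>>COC[C@H:1]1[CH:4]=[CH:9][CH2:8][C:2](C#N)(C#N)[CH2:7]1`. The diene carbon C1 carries the methoxymethyl group, and C1 is an atom that gains a bond, to C7. The other member, `[CH2:8]=[CH:9]/[CH:4]=[CH:1]/C`, has a methyl group on the same C1 and meets the same partner, `[CH2:7]=[C:2](C#N)C#N`, whose C2 bears both cyano groups. C8-C2 forms and C1-C7 forms, so a six-membered ring closes. C9-C4 rises to a double bond, while C4-C1, C8-C9 and C2-C7 each drop to a single bond. The methoxymethyl group puts an ether oxygen one atom away from C1, on the carbon bonded to it.

What should that oxygen do to the barrier? The forecaster reasoned that the dicyano partner would react best with a diene rich in electron density. The forecaster thought that a methyl group would donate modestly into the diene. It reasoned that the ether oxygen would pull electron density inductively through the intervening carbon. The forecaster concluded that the methyl member would have the lower barrier and guessed a figure for the gap.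

Unless the sentence names something else, read every energy as electronic energy at ωB97M-V/def2-TZVP on geometries from B3LYP-D3(BJ)/def2-SVP in the gas phase and every barrier as measured from the separated molecules. On the direction of the effect: the blind forecast that the methyl member would have the lower barrier does not hold: the barrier in electronic energy above the separated molecules at ωB97M-V/def2-TZVP//B3LYP-D3(BJ)/def2-SVP in the gas phase for the methoxymethyl member, 12.8 kcal/mol, is lower than that for the methyl member, 13.9 kcal/mol. As a single difference, the barrier in electronic energy above the separated molecules at ωB97M-V/def2-TZVP//B3LYP-D3(BJ)/def2-SVP in the gas phase of the methoxymethyl member lies 1.1 kcal/mol below that of the methyl member. The blind forecast of 1.2 kcal/mol for the gap by which the methyl member would lie below the other, both barriers taken in electronic energy above the separated molecules at ωB97M-V/def2-TZVP//B3LYP-D3(BJ)/def2-SVP in the gas phase, came out 2.3 kcal/mol too large.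

The structure at the top of each barrier comes next, and reading it takes a definition: charges are IAO charges and bond orders are Wiberg bond orders in the IAO basis, at B3LYP-D3(BJ)/def2-SVP. Where on the path does each transition state stand? The transition state is early in both members. The group sits on C1, and the bond to ask about is C1-C7, set beside C8-C2. Which of the two has come further in each member? At the transition state of the methyl member, C1-C7 is further along than C8-C2, and at the transition state of the methoxymethyl member, C8-C2 is less advanced than C1-C7. What about the progress of those bonds, the charges on the four carbons that bond, and the evenness of the change? The two members are about the same in the mean share of their change in bond order that the two forming bonds have made, the charge on C8, the charge on C1, the charge on C2, the charge on C7 and the synchronicity, all at the transition state.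

Where does each step end? The reaction energy in electronic energy between the separate, relaxed molecules of the two sides at ωB97M-V/def2-TZVP//B3LYP-D3(BJ)/def2-SVP in the gas phase for the methyl member, -46.4 kcal/mol, is higher than that for the methoxymethyl member, -48.1 kcal/mol. And the two barriers at the level used for the geometries? The barrier in electronic energy above the separated molecules at B3LYP-D3(BJ)/def2-SVP in the gas phase for the methyl member, 7.8 kcal/mol, is higher than that for the methoxymethyl member, 6.2 kcal/mol.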